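I look at the bonds in `c1cc([C@H:5]2[N:9]=[CH:2][CH2:7]2)ccn1>>c1cc(/[CH:5]=[N:9]/[CH:2]=[CH2:7])ccn1`. C7-C5 breaks. C7-C2 rises to a double bond. N9-C5 rises to a double bond. C2-N9 drops to a single bond. That is four bonds to track, and only one of them is lost outright. The drawn reactant has a four-membered ring, and the drawn product has an open chain in its place. The six-membered ring stays a spectator in the drawing.

As drawn, from left to right, this step is a four-electron ring opening of a 1-azetine.

I have two questions now. How high is the saddle point between these two structures? And is "the barrier" one number, or several, depending on what I count and from where? I take them in turn.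

I fix my terms: what follows is electronic energy at ωB97M-V/def2-TZVP on geometries from B3LYP-D3(BJ)/def2-SVP in the gas phase wherever nothing else is named, with each barrier counted from the reactant at its lowest located minimum. I start with the bare electronic energy, and the calculation finds a 31.1 kcal/mol barrier in electronic energy above the reactant at its lowest located minimum at ωB97M-V/def2-TZVP//B3LYP-D3(BJ)/def2-SVP in the gas phase.

Now I go through the kinds of energy, one at a time. Zero-point energy is the vibrational energy that a molecule keeps even in its ground state. Adding that term, I write down a 29.6 kcal/mol barrier in electronic energy with zero-point energy above the reactant at its lowest located minimum at ωB97M-V/def2-TZVP//B3LYP-D3(BJ)/def2-SVP in the gas phase. Enthalpy comes next, with a 29.5 kcal/mol barrier in enthalpy above the reactant at its lowest located minimum at ωB97M-V/def2-TZVP//B3LYP-D3(BJ)/def2-SVP in the gas phase. For free energy I take a 29.9 kcal/mol barrier in free energy (harmonic, 1 atm) above the reactant at its lowest located minimum at ωB97M-V/def2-TZVP//B3LYP-D3(BJ)/def2-SVP in the gas phase. Treating the low modes separately, I note a 29.7 kcal/mol barrier in free energy (low modes after Grimme, 1 atm) above the reactant at its lowest located minimum at ωB97M-V/def2-TZVP//B3LYP-D3(BJ)/def2-SVP in the gas phase.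

The standard state is the remaining thing to change. I record a 29.9 kcal/mol barrier in free energy (harmonic, 1 M) above the reactant at its lowest located minimum at ωB97M-V/def2-TZVP//B3LYP-D3(BJ)/def2-SVP in the gas phase. With the low modes treated separately again, I record a 29.7 kcal/mol barrier in free energy (low modes after Grimme, 1 M) above the reactant at its lowest located minimum at ωB97M-V/def2-TZVP//B3LYP-D3(BJ)/def2-SVP in the gas phase.

From where do I count? There is a second zero to try, and from it I read a 31.1 kcal/mol barrier in electronic energy above the minimum at the reactant end of the path at ωB97M-V/def2-TZVP//B3LYP-D3(BJ)/def2-SVP in the gas phase.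

Where does the step lead?

I find a reaction energy of -12.1 kcal/mol in electronic energy between the minima at the two ends of the path at B3LYP-D3(BJ)/def2-SVP in the gas phase.

The step shows a reaction energy of -6.4 kcal/mol in electronic energy between the minima at the two ends of the path at ωB97M-V/def2-TZVP//B3LYP-D3(BJ)/def2-SVP in the gas phase.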